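`N#C[C:1]1=[CH:2]C[CH:4]=[CH:5]1.N#C[C:6]#[CH:9]`

What has to be made and broken at C1, C2, C4, C5, C6 and C9 in `N#C[C:1]1=[CH:2]C[CH:4]=[CH:5]1.N#C[C:6]#[CH:9]>>N#C[C:1]1=[CH:5][C@H:4]2C[C@@H:2]1[C:6](C#N)=[CH:9]2`? As drawn, from left to right, this step is a Diels-Alder reaction with an alkyne as the dienophile.

Two bonds form, C2-C6 and C4-C9, both drawn single. No pair of atoms bonded on the left side comes apart on the right side. C2-C1 drops to a single bond, and C5-C4 drops to a single bond. C1-C5 rises to a double bond. C6-C9 is drawn triple on the left side and double on the right side.

The left side holds two molecules. The first, `N#C[C:1]1=[CH:2]C[CH:4]=[CH:5]1`, is a five-membered carbon ring with two double bonds, in which a methylene carbon links C2 and C4. The second, `C#CC#N`, is an open-chain alkyne. The right side holds one molecule, `N#C[C:6]1=[CH:9][C@H:4]2[CH:5]=[C:1](C#N)[C@@H:2]1C2`, a bicyclic compound with seven ring carbons, and C2 and C4 are its bridgeheads.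

A cyano group sits on C1 and stays there, on the new double bond C1-C5. A second cyano group sits on C6, which bonds to C2, the ring neighbour of C1. C9 carries a hydrogen and bonds to C4. C2 and C4 each carry one hydrogen in the product, and both are drawn as stereocentres.

Throughout this class two molecules become one; both reaction energies are taken between the separate, relaxed molecules of the two sides, the reactant side's energy being taken off the product side's; everything here is at B3LYP-D3(BJ)/def2-SVP in the gas phase, the geometries and harmonic frequencies too; each species counts as an ideal gas at 1 atm, 298.15 K. For this step the calculation gives a reaction energy of -38.1 kcal/mol in electronic energy and of -21.2 kcal/mol in free energy: its correction is +16.9 kcal/mol. Two molecules end as one, so free motion has turned into vibration: the entropy term alone comes to +13.4 kcal/mol; beside the entropy term stands +3.5 kcal/mol of zero-point energy and thermal enthalpy. Over 22,021 computed steps of every class in which two molecules become one (up to 28 non-hydrogen atoms), +18.1 kcal/mol is the median correction, and from +16.1 kcal/mol to +19.7 kcal/mol lie four in five; for a similar step of a class not counted here: add 18.1 kcal/mol to its electronic reaction energy; margin 2.0 kcal/mol. That margin comes from the classes counted, most of them cycloadditions, and does not hold for every class: many steps that join two molecules add only about 15 kcal/mol. Among 121 counted steps of this class the median correction is +16.6 kcal/mol; +15.6 kcal/mol to +19.0 kcal/mol holds four in five; this step's own correction lies inside that range. On a further step of the class the estimate of the reaction energy in free energy is its electronic reaction energy plus 16.6 kcal/mol, give or take 2.4 kcal/mol, as far as that range reaches from the median; a margin here is on the correction alone, not on the reaction energy's own accuracy. Here the rule by the count of molecules yields -20.0 kcal/mol and the calculation -21.2 kcal/mol: a gap of 1.2 kcal/mol, inside that rule's margin of 2.0 kcal/mol. By the class's rule the estimate is -38.1 kcal/mol plus 16.6 kcal/mol, or -21.5 kcal/mol: a gap of 0.3 kcal/mol to the computed -21.2 kcal/mol, inside that rule's margin of 2.4 kcal/mol; the nearer estimate is the class's.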